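How does the step `CC[O:1][C@:5]1(COC(C)=O)[N:4]=[N:3]1>>CC[O:1][C:5]COC(C)=O.[N:4]#[N:3]` run from the drawn structures to its transition state and its energy? The reactant is built on a three-membered ring that contains a nitrogen-nitrogen double bond. The ring carbon, C5, carries two groups: an ethoxy group, joined through O1, and a methylene group that bears the ester oxygen of an acetate. The step drawn here, read from left to right, is a loss of dinitrogen from a diazirine to a carbene. Two bonds must break, C5-N4 and C5-N3. The two ring nitrogens leave as dinitrogen, and C5 stays bonded to O1 and to the methylene carbon.

How long are the two breaking bonds at the saddle point, and how far has each come? The path starts with a C5-N4 distance of 1.47 Å at the reactant end of the path and a C5-N3 distance of 1.45 Å. The optimised transition state has 2.02 Å for C5-N4 and 1.72 Å for C5-N3 at the transition state. Charges are IAO charges and bond orders are Wiberg bond orders in the IAO basis, at B3LYP-D3(BJ)/def2-SVP. In these terms the structure shows C5-N4 with a bond order of 0.49 at the transition state and C5-N3 with a bond order of 0.67. C5-N4 stands at 47% of its change in bond order, and C5-N3 stands at 29% of its change in bond order.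

What of N4-N3 and O1-C5, which remain bonds in the products? The same structure has N4-N3 with a bond order of 2.34 at the transition state and O1-C5 with a bond order of 1.28.

What motion carries the molecule across the saddle point? The calculation finds a single imaginary frequency of 490i cm-1, and C5-N4 makes up 59% of the stretching of the two breaking bonds in the imaginary mode.

Where does this structure lie between reactant and products? The two breaking bonds have made 38% of their change in bond order on average at the transition state, and the transition state is early. As for the course of the path, along the path the bonds change in one stage.

How high is the step, and where does it end? Unless something else is named, an energy here is an electronic energy at ωB97X-D/def2-TZVP on geometries from B3LYP-D3(BJ)/def2-SVP in the gas phase, and a barrier is counted from the reactant at its lowest located minimum. The climb to the transition state comes out as a 29.4 kcal/mol barrier above the reactant at its lowest located minimum, in electronic energy at ωB97X-D/def2-TZVP//B3LYP-D3(BJ)/def2-SVP in the gas phase. The step ends with a 1.5 kcal/mol reaction energy between the separate, relaxed molecules of the two sides, in electronic energy at ωB97X-D/def2-TZVP//B3LYP-D3(BJ)/def2-SVP in the gas phase.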